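`C[Si](C)(C)[N:4]=[N+:8]=[N-:7].CO[CH:6]=[CH2:3]`

Let me start with the ring. Five reacting atoms make up the ring at the saddle point: N4, N8, N7, C3 and C6. Three come from the azide `C[Si](C)(C)[N:4]=[N+:8]=[N-:7]`, where N4 bears the trimethylsilyl group, N8 sits in the middle and N7 is the free end. Two come from the vinyl ether `CO[CH:6]=[CH2:3]`, where C6 bears the methoxy group and C3 is the methylene end.

Now the bonds. N4-C6 forms. N7-C3 forms. That joins the silylated nitrogen to the carbon with the methoxy group, and the terminal nitrogen to the methylene carbon. C6-C3 drops to a single bond. N4-N8 drops to a single bond. The product is `CO[C@@H:6]1[N:4]([Si](C)(C)C)[N:8]=[N:7][CH2:3]1`.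

I commit to that step. What I want next is its height, and here I have to say where I stand: the level is B3LYP-D3(BJ)/def2-SVP in the gas phase and the energies are given in electronic energy, unless something else is named; a barrier is counted from the separated molecules. The saddle point and the minima on both sides were optimised there, and every other level is a single point on those geometries.

So the open questions. What does the dispersion term do to this barrier? What does each other level do to it? How high is the barrier in each case?

I take the shifts before the heights. I begin with the dispersion term: at B3LYP-D3(BJ)/def2-SVP, in electronic energy, the D3(BJ) dispersion term lowers the barrier, counted from the separated molecules, by 8.2 kcal/mol. Then I go on to the next name, where, set against B3LYP-D3(BJ)/def2-SVP, M06-2X/def2-TZVP//B3LYP-D3(BJ)/def2-SVP raises the barrier, counted from the separated molecules, by 8.8 kcal/mol, both in electronic energy in the gas phase. One name is left, and, set against B3LYP-D3(BJ)/def2-SVP, ωB97X-D/def2-SVP//B3LYP-D3(BJ)/def2-SVP raises the barrier, counted from the separated molecules, by 4.1 kcal/mol, both in electronic energy in the gas phase.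

Now the heights themselves, in the same order. At the geometry's own level I have a barrier of 17.1 kcal/mol in electronic energy above the separated molecules at B3LYP-D3(BJ)/def2-SVP in the gas phase. With the dispersion term left out, the computed value is a barrier of 25.3 kcal/mol in electronic energy above the separated molecules at B3LYP/def2-SVP//B3LYP-D3(BJ)/def2-SVP in the gas phase. The next single points give a barrier of 26.0 kcal/mol in electronic energy above the separated molecules at M06-2X/def2-TZVP//B3LYP-D3(BJ)/def2-SVP in the gas phase. The remaining single points yield a barrier of 21.3 kcal/mol in electronic energy above the separated molecules at ωB97X-D/def2-SVP//B3LYP-D3(BJ)/def2-SVP in the gas phase.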